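Start with what is drawn. The reactant `[H]/N=C(\C#N)[NH:7][CH2:5]C` is a secondary amine nitrogen, N7, that carries one hydrogen, H7, and sits between two carbons. On one side is the carbon of a carbon-nitrogen double bond, and that carbon also bears a cyano group. On the other side is C5, the methylene carbon of an ethyl group; it carries a methyl group and the hydrogen H5. The products are `[H]/N=C(C#N)/[N:7]=[CH:5]/C` and `[H][H]`. Reading one side against the other, N7-H7 breaks, C5-H5 breaks, H5-H7 forms, and C5-N7 rises to a double bond. The reacting atoms H7, N7, C5 and H5 form a ring of four atoms at the transition state.

What would one expect from the drawing alone? The forecaster reasoned that two strong bonds to hydrogen must be given up while the new bond between the hydrogens is only partly made, and that a four-membered arrangement gives poor overlap. It reasoned that the conjugated chain of the product should pull the cost down from that of a plain alkylamine, yet it still expected a very costly step. On the sequence, the forecaster thought that H5 has to leave like a hydride and should be the harder hydrogen to dislodge. It therefore expected C5-H5 to stretch first and N7-H7 to give way afterwards. The forecaster judged that the transition state should look like the products and should therefore lie late. The forecaster pictured a single motion, and it expected no plateau on the way.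

Now the path itself, from the reactant end. Two conventions come before any number: unless something else is named, an energy here is an electronic energy at B3LYP-D3(BJ)/def2-SVP in the gas phase, and a barrier is counted from the minimum at the reactant end of the path; and by bond order is meant the Wiberg bond order in the IAO basis, by charge the IAO charge. The place to look on the way up is the pair of bonds to hydrogen, with the gap between H7 and H5 beside them: 21% into the stretch of the path in which the bonds change, the electronic energy at B3LYP-D3(BJ)/def2-SVP in the gas phase stands at 78.3 kcal/mol above the minimum at the reactant end of the path; H5-H7 is 1.28 Å long (bond order 0.04), C5-H5 is 1.21 Å long (0.78), N7-H7 is 1.23 Å long (0.53).

Next comes the top of the path. Its height comes out as a 97.0 kcal/mol barrier in electronic energy above the minimum at the reactant end of the path at B3LYP-D3(BJ)/def2-SVP in the gas phase. On the same geometries, the second method puts it at a 95.7 kcal/mol barrier in electronic energy above the minimum at the reactant end of the path at ωB97M-V/def2-TZVP//B3LYP-D3(BJ)/def2-SVP in the gas phase. For the height, then, the blind forecast of 80.0 kcal/mol for the barrier in electronic energy above the minimum at the reactant end of the path at B3LYP-D3(BJ)/def2-SVP in the gas phase was 17.0 kcal/mol too low.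

Where does this top lie within the bond changes? The calculation finds that the transition state comes at 45% of the stretch of the path in which the bonds change. Regarding its position, the blind forecast that the transition state would be late does not hold: judged by how far the bond changes have come, the transition state is central.

Which of the two bonds to hydrogen goes at which point? In the computed bond orders, N7-H7 is half changed at 26% of the stretch of the path in which the bonds change, and C5-H5 is half changed at 43% of that stretch. For the new bond, H5-H7 is half changed at 61% of that stretch. On the question of sequence, the blind forecast that C5-H5 would change before N7-H7 along the path has the numbers leaning against it: they put N7-H7 ahead, though not by enough on every measure for a firm call.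

Past the top, the thing to watch is the hydrogen pair and what still ties it to C5 and N7: 73% into the stretch of the path in which the bonds change, the electronic energy at B3LYP-D3(BJ)/def2-SVP in the gas phase stands at 80.3 kcal/mol above the minimum at the reactant end of the path; H5-H7 is 0.79 Å long (bond order 0.66), C5-H5 is 1.66 Å long (0.11), N7-H7 is 1.85 Å long (0.00).

That leaves the shape of the whole path. The blind forecast that the path would run in one stage holds: along the path the bonds change in one stage.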